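`C[C:7]([CH3:5])=[C:3](C)[CH-:8][N+:10]#[C:1]c1cccc(C#N)c1>>C[C:7](=[CH2:5])/[C:3](C)=[CH:8]\[N:10]=[CH:1]\c1cccc(C#N)c1`

`C[C:7]([CH3:5])=[C:3](C)[CH-:8][N+:10]#[C:1]C#N>>C[C:7](=[CH2:5])/[C:3](C)=[CH:8]\[N:10]=[CH:1]\C#N`

The two reactions shown share their class: either one, taken from left to right as drawn, is a [1,6] shift of hydrogen from a methyl group, cis to the dipole on the far carbon of the vinyl group, to the nitrile carbon of a C-vinyl nitrile ylide, giving a 2-azatriene.

Both members start from the same open chain of atoms. On the left-hand side of each stands a nitrile ylide: C1 is triply bonded to N10, which carries a formal plus charge, and N10 is bonded to C8, which carries a formal minus charge and one hydrogen. C8 is bonded to C3, and C3 is double-bonded to C7. C3 bears a methyl group and C7 bears two, one of them being C5, with H5 among its three hydrogens.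

On the right-hand side of each stands a neutral azatriene. H5-C1 forms and H5-C5 breaks, which leaves C5 as a methylene end. C5-C7 rises to a double bond, C7-C3 drops to a single bond, and C3-C8 rises to a double bond. The triple bond between the nitrile carbon and nitrogen is drawn as a double bond, and both formal charges are gone.

The one group that is changed is the group on C1, an atom whose bonds change, and it sits there on both sides. In the cyano member it is a cyano group, bonded to C1 through its own carbon. In the 3-cyanophenyl member it is a benzene ring, bonded to C1 through one ring carbon, with its cyano group further off on the ring, meta to that carbon.

The level B3LYP-D3(BJ)/def2-SVP and the gas phase are common to the four reaction energies; two reaction energies within 1.0 kcal/mol of each other are too close to call; otherwise the more negative one is named as the lower; for both members the reaction energy is taken between the reactant and the product, each at its lowest located minimum, right-hand side less left-hand side; neither kind of energy has structures of its own: structures and harmonic frequencies are those of B3LYP-D3(BJ)/def2-SVP; the conditions behind a free energy are an ideal gas at 1 atm for each molecule, and 298.15 K.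

The 3-cyanophenyl member has a reaction energy of -25.6 kcal/mol in electronic energy, the cyano member one of -20.3 kcal/mol: a difference of 5.3 kcal/mol, and the 3-cyanophenyl member lies lower.

In free energy the 3-cyanophenyl member shows a reaction energy of -22.3 kcal/mol, the cyano member one of -18.0 kcal/mol; the 3-cyanophenyl member's reaction energy is the lower of the two, by 4.3 kcal/mol.

Subtracting the 3-cyanophenyl member's reaction energy from the cyano member's gives the energy of a formal exchange: the cyano member's reaction forwards, the 3-cyanophenyl member's backwards.

As the kind of energy changes, the 3-cyanophenyl member's reaction energy shifts by +3.3 kcal/mol, the cyano member's by +2.3 kcal/mol; with its sign, the difference is +5.3 kcal/mol before and +4.3 kcal/mol after the change, 1.0 kcal/mol apart.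

From 113 reactions of this class 123 pairs were formed and counted: the median shift of a reaction energy is 2.1 kcal/mol in size, the median change of a difference 0.5 kcal/mol; eight in ten differences change by 1.0 kcal/mol or less; a lower member is named in electronic energy in 88 pairs; in free energy that member stays lower in 78, gives way in none, and the call is too close in 10; the pairs counted for the class include this pair.

Given a further pair from this class, estimate the difference in free energy by the one in electronic energy; eight times out of ten the two lie within 1.0 kcal/mol; in 78 of the 88 ranked pairs the lower member stays the same; a difference changes by 0.5 kcal/mol in the median, a reaction energy on its own shifts by 2.1 kcal/mol: at least twice as much; the 1.0 kcal/mol reflects how the differences scatter, not how accurate the harmonic treatment is.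

Held against that rule, this pair's difference changes by 1.0 kcal/mol, within the rule's 1.0 kcal/mol; the 3-cyanophenyl member stays the lower member, in electronic energy and in free energy.

How often such an estimate holds was counted on some computed cases of the class; for further cases it may hold less often.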